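The forecaster had the two structures, the bonds that change, the level and the medium to go on, and none of the numbers that the calculation produced. The reaction on the page is `O=C1CC[N+:7](=[CH2:9])[N-:8]1.CS[C:2]#[C:1]C>>CS[C:2]1=[C:1](C)[N:8]2C(=O)CC[N:7]2[CH2:9]1`. As drawn, from left to right, this step is a 1,3-dipolar cycloaddition of an azomethine imine to an alkyne. Partner A is `[CH2:9]=[N+:7]1CCC(=O)[N-:8]1`, which bears N7, N8 and C9, and partner B is `C[C:1]#[C:2]SC`, which bears C1 and C2. Read it the way a chemist reads any scheme, atom by atom. Partner A is a five-membered ring holding a carbonyl group, two methylene carbons and the two adjacent nitrogens. N7 carries the formal plus charge and a double bond out of the ring to the methylene carbon C9. N8 carries the formal minus charge and sits next to the carbonyl carbon. Partner B is an alkyne: C2 bears the methylthio group and C1 bears a methyl group. Two bonds form, C9-C2 and N8-C1. C9-N7 drops to a single bond. C2-C1 is drawn triple on the left and double on the right. The product, `CSC1=C(C)N2C(=O)CCN2C1`, is two five-membered rings that share the nitrogen-nitrogen bond, with the methylthio group and the methyl group on the new ring's double bond.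

From that drawing the forecaster reasoned that the linear triple bond would have to bend on the way in. It thought the two groups on the alkyne would add some cost, but it judged partner A to be a reactive dipole. The forecaster inferred a figure for the barrier from those two considerations. The forecaster expected C9 to be strongly electrophilic and to attack C2, the carbon with the sulfur on it. It reasoned that N8 would be a less reactive nucleophile with its charge shared into the carbonyl. It expected both new bonds to be long still at the transition state, with N8-C1 somewhat the longer. The forecaster pictured a transition state roughly midway along the path.

Now to the calculation, and to the shape of the route. On the route itself, the path has a single stage. The optimised structure has C9-C2 measuring 2.18 Å at the transition state. The forecast of 2.25 Å for C9-C2 was 0.07 Å too long, which counts as a hit. On the nitrogen side the same structure has N8-C1 measuring 2.34 Å. The forecast of 2.42 Å for N8-C1 was 0.08 Å too long, which counts as a hit. For scale, the path closes with C9-C2 measuring 1.52 Å at the product end of the path and N8-C1 measuring 1.39 Å.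

Lengths are one ruler; bond order is another. By bond order is meant the Wiberg bond order in the IAO basis, by charge the IAO charge, at B3LYP-D3(BJ)/def2-SVP. The structure carries a C9-C2 bond order of 0.33 at the transition state and an N8-C1 bond order of 0.23. The bond order of N8-C1 at the transition state, 0.23, is smaller than that of C9-C2, 0.33. The same structure carries a C9-N7 bond order of 1.41 at the transition state and a C2-C1 bond order of 2.37. C9-C2 has covered 33% of the way to its product bond order, and N8-C1 has covered 21% of the way to its product bond order. The two forming bonds have made 27% of their change in bond order on average. The blind forecast that the transition state would be central does not hold: the transition state is early.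

Next come the frontier orbitals of the two starting molecules. Partner A brings the HOMO of partner A at -6.2 eV at B3LYP-D3(BJ)/def2-SVP and the LUMO of partner A at -1.7 eV at B3LYP-D3(BJ)/def2-SVP. Partner B brings the HOMO of partner B at -5.8 eV at B3LYP-D3(BJ)/def2-SVP and the LUMO of partner B at 0.2 eV at B3LYP-D3(BJ)/def2-SVP. The gap from the HOMO of partner B to the LUMO of partner A at B3LYP-D3(BJ)/def2-SVP, 4.1 eV, is smaller than the gap from the HOMO of partner A to the LUMO of partner B at B3LYP-D3(BJ)/def2-SVP, 6.4 eV.

Then comes the question every practical chemist asks: what does the climb cost? What follows is electronic energy at ωB97M-V/def2-TZVP on geometries from B3LYP-D3(BJ)/def2-SVP in the gas phase, with each barrier counted from the separated molecules, wherever nothing else is named. Over the whole step the calculation has a reaction energy of -60.4 kcal/mol at ωB97M-V/def2-TZVP//B3LYP-D3(BJ)/def2-SVP in the gas phase, in electronic energy, between the separate, relaxed molecules of the two sides. To reach the saddle point each molecule pays for a change of shape. Partner A needs 10.9 kcal/mol of electronic energy to distort partner A into its transition-state shape at B3LYP-D3(BJ)/def2-SVP in the gas phase. Partner B needs 11.2 kcal/mol of electronic energy to distort partner B into its transition-state shape at B3LYP-D3(BJ)/def2-SVP in the gas phase. The electronic distortion energy of partner A at B3LYP-D3(BJ)/def2-SVP in the gas phase, 10.9 kcal/mol, and that of partner B, 11.2 kcal/mol, are about the same. Against that bill stands an electronic interaction energy of -19.3 kcal/mol between the two distorted partners at the transition state at B3LYP-D3(BJ)/def2-SVP in the gas phase. The 10.9 kcal/mol of electronic energy to distort partner A, the 11.2 kcal/mol of electronic energy to distort partner B and the electronic interaction energy of -19.3 kcal/mol between them add up to the barrier of 2.8 kcal/mol in electronic energy above the separated molecules at B3LYP-D3(BJ)/def2-SVP in the gas phase. The climb itself comes out as a 7.4 kcal/mol barrier at ωB97M-V/def2-TZVP//B3LYP-D3(BJ)/def2-SVP in the gas phase, in electronic energy, above the separated molecules. The blind forecast of 17.0 kcal/mol for the barrier in electronic energy above the separated molecules at ωB97M-V/def2-TZVP//B3LYP-D3(BJ)/def2-SVP in the gas phase was 9.6 kcal/mol too high.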